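The drawing `C[C:6]1(C)[CH:7]=[CH:2][CH:5]=[C:4](c2ncco2)[S:9]1>>C[C:6](C)=[CH:7]/[CH:2]=[CH:5]\[C:4](c1ncco1)=[S:9]` puts two methyl groups on C6 and an oxazole ring on C4, and S9 links these two carbons. As drawn, from left to right, this step is a six-electron ring opening of a 2H-thiopyran, in which the bond from sulfur to the saturated ring carbon breaks, to an open-chain thiocarbonyl compound with a cis middle double bond.

What is the reactant? It is a six-membered ring of one sulfur atom and five carbon atoms. The ring atoms in sequence are C6, C7, C2, C5, C4 and S9. C6 is bonded to S9, to C7 and to the two methyl groups, and it carries no hydrogen. C7, C2 and C5 each carry one hydrogen. The oxazole ring is joined to C4 through its carbon between nitrogen and oxygen.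

What is the product? It is an open chain. S9 stands at one end, bonded to C4 alone, and C6 stands at the other end with its two methyl groups.

Which bonds change? S9-C6 is lost, and no pair of atoms that is unbonded in the reactant becomes bonded. S9-C4 rises to a double bond, C6-C7 rises to a double bond, and C2-C5 rises to a double bond. C7-C2 drops to a single bond, and C5-C4 drops to a single bond.

One set of geometries, optimised at B3LYP-D3(BJ)/def2-SVP, serves both levels; by reaction energy is meant the difference between the reactant and the product, each at its lowest located minimum; the energies are electronic, in the gas phase.

This step's reaction energy is 18.1 kcal/mol at M06-2X/def2-TZVP and 19.8 kcal/mol at ωB97M-V/def2-TZVP; the shift is +1.7 kcal/mol.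

Within the class, over 290 counted steps, the median shift is +1.4 kcal/mol and eight of ten fall between +0.8 kcal/mol and +1.7 kcal/mol; this step is among those counted and lies at the upper end of that span.

On a further step of the class, add 1.4 kcal/mol to its reaction energy at M06-2X/def2-TZVP to estimate the one at ωB97M-V/def2-TZVP, allowing 0.6 kcal/mol, as far as that span reaches from the median; the margin tells how well the one level can stand in for the other in this class, not how accurate either is.

On this step: 18.1 kcal/mol plus 1.4 kcal/mol gives 19.5 kcal/mol, against 19.8 kcal/mol at ωB97M-V/def2-TZVP, a gap of 0.3 kcal/mol, inside the margin.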